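What happens to the bonds in `C1C[N+:2]([O-:7])=[CH:1]C1.CC/[CH:9]=[N:5]/C>>CC[C@H:9]1[C@H:1]2CCC[N:2]2[O:7][N:5]1C`, and how high is the barrier of this step?

As drawn, C1 carries one hydrogen and a ring methylene group and is double-bonded to N2; N2 bears the formal positive charge, and O7, attached to it, bears the formal negative charge. C9 carries one hydrogen and an ethyl group and is double-bonded to N5, which carries a methyl group. In these terms, partner A is `[O-:7][N+:2]1=[CH:1]CCC1`, which bears C1, N2 and O7, and partner B is `CC/[CH:9]=[N:5]/C`, which bears N5 and C9. The ring of partner A has five members. The step drawn here, read from left to right, is a 1,3-dipolar cycloaddition of a nitrone to an imine. This way round is one of two ways in which these two partners could add; calculation alone does not settle which way such partners take in an experiment.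

Two bonds form, C1-C9 and O7-N5. C1-N2 drops to a single bond, and C9-N5 drops to a single bond. The new ring runs through C1, N2, O7, N5 and C9.

How long are the two new bonds at the saddle point? The optimised structure, which has the endo shape, shows lengths of 1.88 Å for C1-C9 and 2.13 Å for O7-N5 at the transition state. For comparison, the path ends with C1-C9 measuring 1.58 Å at the product end of the path and O7-N5 measuring 1.50 Å.

The charges are IAO charges and the bond orders are of Wiberg's kind, in the IAO basis, at B3LYP-D3(BJ)/def2-SVP. How far has each bond come at the transition state? Here the bond order of C1-C9 at the transition state, 0.58, is larger than that of O7-N5, 0.36, and at the transition state, C1-C9 is further along than O7-N5. In terms of progress, C1-C9 has made 62% of its change in bond order at the transition state, while O7-N5 has made 41% of its change in bond order. The two bonds drawn double in the reactants show a bond order of 1.18 for C1-N2 and a bond order of 1.38 for C9-N5.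

Where does this point lie between reactants and product? In the calculation, the transition state is central, and on average the two forming bonds stand at 51% of their change in bond order at the transition state. The path has a synchronicity of 0.79 at the transition state, and along the path the bonds change in one stage.

Which partner gives electrons? Partner A has given up 0.09 e of charge at the transition state, and partner B has taken up 0.09 e of charge at the transition state. Among the frontier orbitals, the gap from the HOMO of partner A to the LUMO of partner B at B3LYP-D3(BJ)/def2-SVP, 5.8 eV, is smaller than the gap from the HOMO of partner B to the LUMO of partner A at B3LYP-D3(BJ)/def2-SVP, 6.3 eV.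

How high is the climb, and where does the step end? Unless something else is named, barriers are counted from the complex of the two partners and given in electronic energy, in the gas phase, at ωB97M-V/def2-TZVP//B3LYP-D3(BJ)/def2-SVP. The calculation puts this step at a 31.6 kcal/mol barrier above the complex of the two partners, in electronic energy at ωB97M-V/def2-TZVP//B3LYP-D3(BJ)/def2-SVP in the gas phase. The path closes with a 9.7 kcal/mol reaction energy between the minima at the two ends of the path, in electronic energy at ωB97M-V/def2-TZVP//B3LYP-D3(BJ)/def2-SVP in the gas phase.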